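Look first at what hangs on the ring of `CN1[CH2:3][C:8](c2ccccc2F)=[C:6](C)[CH2:4]1`. It is a five-membered ring of one nitrogen and four carbons, and the nitrogen carries a methyl group. On either side of that nitrogen stands a methylene carbon, C3 and C4, with H3 on C3 and H4 on C4. Next to C3 is C8, which carries the ortho-fluorophenyl group. Next to C4 is C6, which carries a methyl group. C8 and C6 are joined by the ring's one double bond. Each methylene carbon thus has the nitrogen on one side and a carbon of the double bond on the other.

The whole change as drawn is `CN1[CH2:3][C:8](c2ccccc2F)=[C:6](C)[CH2:4]1>>Cn1[cH:3][c:8](-c2ccccc2F)[c:6](C)[cH:4]1.[H][H]`. Nothing comes in from outside: the ring gives up two hydrogens and comes out as the pyrrole `Cc1cn(C)cc1-c1ccccc1F`, and the two hydrogens leave as one molecule, `[H][H]`.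

Now the bookkeeping. H3-C3 breaks and C4-H4 breaks. H3-H4 forms, and that new bond joins two hydrogens that start on different carbons, with the ring nitrogen between those carbons. C3 and C4 each end up holding a single hydrogen. C3-C8 rises to a double bond, C6-C4 rises to a double bond, and C8-C6 drops to a single bond. Count the bonds on C3 and the sum comes out right: the departing hydrogen is paid for by the new double bond to C8. The same count works at C4 with C6. The nitrogen keeps its methyl group, C8 keeps the ortho-fluorophenyl group and C6 keeps its methyl group, so none of the substituents moves in the drawn step.

How high is the pass that leads to these two products?

Each number in a solvent rests on single points at the gas-phase geometries, in electronic energy at B3LYP-D3(BJ)/def2-SVP, and is set against the gas phase; the barrier is counted from the minimum at the reactant end of the path; up to 0.5 kcal/mol counts as about the same.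

The calculation gives the step a barrier of 45.6 kcal/mol in the gas phase.

Acetonitrile lowers the barrier by 1.2 kcal/mol in the conductor-like model and lowers it by 1.0 kcal/mol in SMD.

Toluene lowers the barrier by 0.7 kcal/mol in the conductor-like model and lowers it by 0.3 kcal/mol in SMD: the second counts as about the same as in the gas phase.

Acetonitrile and toluene leave the barrier about where the other does, 0.5 kcal/mol apart, both in the conductor-like model.

By charge is meant the IAO charge.

The named atoms are the ring carbons C3, C4, C6 and C8 and the hydrogens H3 and H4; at them H3-C3 and C4-H4 break, H3-H4 forms, C3-C8 and C6-C4 rise to double bonds, and C8-C6 drops to a single bond.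

Signs aside, the named atoms bear 0.23 e less charge at the transition state than at the reactant end of the path.

Take 100 steps computed alike whose named atoms bear over 0.10 e less charge, signs aside, at the transition state: acetonitrile in the conductor-like model lowers the barrier in 31 of them, leaves it about the same in 35 and raises it in 34; this step is among the 31 with the lower barrier; in SMD acetonitrile lowers this step's barrier.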